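The forecaster thought at once of a ring closure in which both new bonds are made through one transition state. I go along with that reading for now and set the pieces out before I ask for any number.

I start with the names: partner A is `[N-:7]=[N+:3]=[N:1]c1ccc(C(F)(F)F)cc1`, which bears N1, N3 and N7, and partner B is `[CH2:8]=[CH:4][Se]C`, which bears C4 and C8. The whole change, with its labels, is `FC(F)(F)c1ccc([N:1]=[N+:3]=[N-:7])cc1.C[Se][CH:4]=[CH2:8]>>C[Se][C@H:4]1[N:7]=[N:3][N:1](c2ccc(C(F)(F)F)cc2)[CH2:8]1`. I read the drawing. N1 carries the aryl ring with the trifluoromethyl group. N7 is the open end of the three-nitrogen chain. C4 carries the methylseleno group. C8 is the methylene end. N1-C8 forms. N7-C4 forms. The product holds a ring of five atoms.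

Now the forecaster's argument. The forecaster reasoned that the methylseleno group would push electron density into the double bond. It reasoned that C8 would be the nucleophilic end and that C4 would be the end able to carry positive charge. The forecaster thought the trifluoromethyl group would make the three-nitrogen chain a better acceptor. It expected the bond at the methylene end to be the shorter of the two at the saddle point, since C4 was thought to tolerate the growing positive charge. The forecaster judged that both bonds would be well under way yet still longer than full single bonds, and so it guessed a central transition state. For the barrier, the forecaster assumed a modest electronic cost for this kind of ring closure. It thought selenium would help less than oxygen or nitrogen would. It expected the meeting of two molecules to add an entropy cost on top.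

That is the whole forecast. I move to the calculation, geometry first.

I take the methylene end to begin with. The optimised saddle point has N1-C8 at 2.12 Å at the transition state. On that distance, the forecast of 2.15 Å for N1-C8 is 0.03 Å longer than the calculated value and counts as a hit.

Next the selenium-bearing carbon. There the same structure shows N7-C4 at 2.17 Å. The forecast of 2.32 Å for N7-C4 is 0.15 Å longer than the calculated value and counts as a hit.

I want the end points too. The finished ring has N1-C8 at 1.46 Å at the product end of the path and N7-C4 at 1.47 Å.

How far along is the bonding itself? I need a definition for that: by bond order is meant the Wiberg bond order in the IAO basis, by charge the IAO charge, at B3LYP-D3(BJ)/def2-SVP. With it in hand, N1-C8 has covered 35% of the way to its product bond order at the transition state, and N7-C4 has covered 35% of the way to its product bond order. As for the course of the path, along the path N7-C4 and N1-C8 change together. Also, the path has a single stage. Where on the path the saddle point sits is the next question: the blind forecast that the transition state would be central does not hold: this is an early transition state.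

What does it cost to reach this geometry? I fix the convention before any energy: the level is ωB97M-V/def2-TZVP//B3LYP-D3(BJ)/def2-SVP in the gas phase and the energies are given in free energy (low modes after Grimme, 1 M), unless something else is named; a barrier is counted from the separated molecules. I split the electronic cost between the two molecules. In the calculation, the 22.1 kcal/mol of electronic energy to distort partner A, the 7.9 kcal/mol of electronic energy to distort partner B and the electronic interaction energy of -15.3 kcal/mol between them add up to the barrier of 14.7 kcal/mol in electronic energy above the separated molecules at B3LYP-D3(BJ)/def2-SVP in the gas phase.

Which way does charge move? At the saddle point, partner A has taken up 0.09 e of charge at the transition state.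

I check the far side of the step as well. The ring closure comes with a reaction energy of -14.5 kcal/mol in free energy (low modes after Grimme, 1 M) between the separate, relaxed molecules of the two sides at ωB97M-V/def2-TZVP//B3LYP-D3(BJ)/def2-SVP in the gas phase.

Now the height of the climb. I commit to one number. The computed result is a 33.4 kcal/mol barrier in free energy (low modes after Grimme, 1 M) above the separated molecules at ωB97M-V/def2-TZVP//B3LYP-D3(BJ)/def2-SVP in the gas phase. Against this value, the blind forecast of 27.5 kcal/mol for the barrier in free energy (low modes after Grimme, 1 M) above the separated molecules at ωB97M-V/def2-TZVP//B3LYP-D3(BJ)/def2-SVP in the gas phase lies 5.9 kcal/mol under the calculated value.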